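`CO/[CH:1]=[CH:9]/[CH:7]=[CH:4]/C.N#C/[CH:6]=[CH:3]/Cl>>CO[C@H:1]1[CH:9]=[CH:7][C@@H:4](C)[C@H:3](Cl)[C@H:6]1C#N`

`C/[CH:4]=[CH:7]/[CH:9]=[CH:1]/CO.N#C/[CH:6]=[CH:3]/Cl>>C[C@@H:4]1[CH:7]=[CH:9][C@H:1](CO)[C@H:6](C#N)[C@H:3]1Cl`

The two reactions shown share their class: either one, taken from left to right as drawn, is a Diels-Alder reaction.

The methoxy member and the hydroxymethyl member share one partner on the left-hand side: an alkene with a cyano group on C6 and a chlorine on C3. The other partner in each is a chain of four carbons, C1, C9, C7 and C4, with double bonds C9-C1 and C4-C7 and a methyl group on C4. The right-hand side of each is a single molecule, built on a ring of six carbons in the order C1, C9, C7, C4, C3, C6. That ring has two bonds the left-hand side lacks: C4-C3 forms and C1-C6 forms. No link between two atoms is gone outright. C4-C7, C9-C1 and C3-C6 each drop to a single bond, and C7-C9 rises to a double bond. The one group changed between the members is the group on C1. In the methoxy member it is a methoxy group, joined through its oxygen; in the hydroxymethyl member it is a hydroxymethyl group, joined through its carbon, which carries the oxygen. On both sides that group stands directly on C1, an atom whose bonds change: on the left at the end of the chain, on the right on a ring carbon between C9 and C6.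

One definition serves both members: right-hand side less left-hand side, taken between the separate, relaxed molecules of the two sides; lower means more negative or less positive, and a lower member is named only where the two differ by more than 1.0 kcal/mol; only the level changes; the reaction energies stay electronic and in the gas phase; the structures of reactants and products were optimised once, at B3LYP-D3(BJ)/def2-SVP, and both levels use them.

At M06-2X/def2-TZVP, -38.7 kcal/mol is computed as the reaction energy of the methoxy member, -44.4 kcal/mol as that of the hydroxymethyl member; the hydroxymethyl member's reaction energy is the lower of the two, by 5.7 kcal/mol.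

At ωB97M-V/def2-TZVP the methoxy member shows a reaction energy of -42.4 kcal/mol, the hydroxymethyl member one of -47.5 kcal/mol: a difference of 5.1 kcal/mol, and the hydroxymethyl member lies lower.

Subtracting the methoxy member's reaction energy from the hydroxymethyl member's gives the energy of a formal exchange: the hydroxymethyl member's reaction forwards, the methoxy member's backwards.

Between M06-2X/def2-TZVP and ωB97M-V/def2-TZVP the shifts in reaction energy are -3.7 kcal/mol for the methoxy member, -3.1 kcal/mol for the hydroxymethyl member; that takes the difference from -5.7 kcal/mol to -5.1 kcal/mol: a change of 0.6 kcal/mol.

The count for this class covers 3,579 pairs built from 3,823 reactions: a pair's difference changes by a median of 0.2 kcal/mol, against 2.6 kcal/mol for a reaction energy alone, both as sizes; in eight pairs out of ten the change is 0.4 kcal/mol or less; 2,149 pairs can be ranked at M06-2X/def2-TZVP, and at ωB97M-V/def2-TZVP the ranking is unchanged in 2,058, reversed in none and lost, as too close, in 91; this pair is part of that count.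

Given a further pair from this class, take the difference at ωB97M-V/def2-TZVP to be its value at M06-2X/def2-TZVP: within 0.4 kcal/mol of that value eight times out of ten; of the 2,149 ranked pairs the ranking survives in 2,058; the 0.2 kcal/mol of a difference compares with 2.6 kcal/mol for a reaction energy on its own: at least double; whether either level is right in itself, these counts do not say.

For this pair the rule is off by 0.6 kcal/mol, a miss outside the 0.4 kcal/mol that covers eight pairs in ten; the hydroxymethyl member stays the lower member, at M06-2X/def2-TZVP and at ωB97M-V/def2-TZVP.

How often such an estimate holds was counted on some computed cases of the class; for further cases it may hold less often.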